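`C[C:6](=O)[C@@:3]1(C)[CH:2]=[CH:9][C:8](Br)=[CH:7]1`

The bonds at stake are C6-C7, which has to be made, and C6-C3, which has to be broken, in this step: `C[C:6](=O)[C@@:3]1(C)[CH:2]=[CH:9][C:8](Br)=[CH:7]1>>C[C:6](=O)[C@H:7]1[C:3](C)=[CH:2][CH:9]=[C:8]1Br`. What can be read from the drawing? Both sides hold a five-membered ring of C2, C3, C7, C8 and C9, and C3 and C7 are neighbours in that ring. On the left the acyl carbon C6 is bonded to C3, which also bears the methyl group. On the right C6 is bonded to C7, which keeps its one hydrogen. The bromine stays on C8 and the methyl group stays on C3. What happens to the double bonds of the ring? The drawing says that they change places: C3-C2 rises to a double bond, C8-C9 rises to a double bond, C7-C8 drops to a single bond and C9-C2 drops to a single bond. The step drawn here, read from left to right, is a [1,5]-sigmatropic shift of an acyl group around a cyclopentadiene ring.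

The drawing does not say what the step costs. The saddle point and the minima on both sides were optimised at B3LYP-D3(BJ)/def2-SVP, and the two other levels, PBE0-D3(BJ)/def2-SVP and PBE0-D3(BJ)/def2-TZVP, are single points on those structures. What has to be known, then? How high is the barrier between these minima, and how far does that number differ from one level to the next? What is the energy of the whole step at each level? Unless the sentence names something else, read every energy as electronic energy at B3LYP-D3(BJ)/def2-SVP in the gas phase and every barrier as measured from the reactant at its lowest located minimum.

Start with what a change of level does to the barrier. In the calculation, going from B3LYP-D3(BJ)/def2-SVP to PBE0-D3(BJ)/def2-SVP//B3LYP-D3(BJ)/def2-SVP, in electronic energy in the gas phase, lowers the barrier, counted from the reactant at its lowest located minimum, by 1.5 kcal/mol. The remaining single point has a different basis set. Computed on the same structures, going from B3LYP-D3(BJ)/def2-SVP to PBE0-D3(BJ)/def2-TZVP//B3LYP-D3(BJ)/def2-SVP, in electronic energy in the gas phase, lowers the barrier, counted from the reactant at its lowest located minimum, by 1.2 kcal/mol. A shift is a difference, and the height itself is still open. What are the barriers themselves? As computed, with the saddle point and the minima on both sides kept as optimised at B3LYP-D3(BJ)/def2-SVP, the barrier in electronic energy above the reactant at its lowest located minimum in the gas phase comes to 18.9 kcal/mol at B3LYP-D3(BJ)/def2-SVP, 17.4 kcal/mol at PBE0-D3(BJ)/def2-SVP and 17.7 kcal/mol at PBE0-D3(BJ)/def2-TZVP.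

The barrier is one question and the end of the step is another. How do the two minima stand to each other? The calculation arrives at a reaction energy of -4.0 kcal/mol between the reactant and the product, each at its lowest located minimum, in electronic energy at B3LYP-D3(BJ)/def2-SVP in the gas phase. The second level yields a reaction energy of -4.0 kcal/mol between the reactant and the product, each at its lowest located minimum, in electronic energy at PBE0-D3(BJ)/def2-SVP//B3LYP-D3(BJ)/def2-SVP in the gas phase. The third level yields a reaction energy of -3.7 kcal/mol between the reactant and the product, each at its lowest located minimum, in electronic energy at PBE0-D3(BJ)/def2-TZVP//B3LYP-D3(BJ)/def2-SVP in the gas phase.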